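`CO[C@:6]12[CH:10]=[CH:11][C@H:3]([C:8](=O)[O:7]1)[CH:2]=[C:9]2SC>>CO[c:6]1[cH:10][cH:11][cH:3][cH:2][c:9]1SC.O=[C:8]=[O:7]`

`CO[C@@:6]12[CH:10]=[CH:11][C@@H:3]([C:8](=O)[O:7]1)[CH:2]=[C:9]2C(F)(F)F>>CO[c:6]1[cH:10][cH:11][cH:3][cH:2][c:9]1C(F)(F)F.O=[C:8]=[O:7]`

Taken from left to right as drawn, the one reaction is a retro-Diels-Alder loss of carbon dioxide from the bicyclic adduct of a 2-pyrone and an alkyne and so is the other.

The single change between the two structures is the group on C9: a methylthio group in the methylthio member, a trifluoromethyl group in the trifluoromethyl member. The left-hand side of each reaction is one bicyclic molecule with bridgeheads C3 and C6. Three bridges of two atoms join them: C2 and C9, C10 and C11, and the ester bridge of C8 and O7. C6 also carries a methoxy group. The right-hand side is two molecules. One is carbon dioxide, which holds C8, O7 and the carbonyl oxygen of the ester bridge. The other is a benzene ring of C2, C3, C6, C9, C10 and C11, with the methoxy group on C6 and the varied group on C9.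

Two bonds are gone on the right: C3-C8 and C6-O7. No bond joins two atoms that stand unbonded on the left. O7-C8 rises to a double bond. C2-C9 and C10-C11, drawn double on the left, and C3-C2, C3-C11, C6-C9 and C6-C10, drawn single there, are the six ring bonds of the benzene ring on the right.

On the left, the varied group sits on C9, next to C6, an end of the bond C6-O7, and two bonds from C3, an end of C3-C8. On the right, it stands on the ring carbon next to the methoxy-bearing C6.

In the solvent model no structure is relaxed again: reactants and products stand as optimised in the gas phase; which member has the lower, that is the more negative, reaction energy is said only for differences above 1.0 kcal/mol; only the medium changes; the reaction energies stay electronic and at B3LYP-D3(BJ)/def2-SVP; either member's reaction energy is a difference between the separate, relaxed molecules of the two sides: right-hand side less left-hand side.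

Taken in the gas phase, the reaction energy is -44.2 kcal/mol in the methylthio member's case and -47.8 kcal/mol in the trifluoromethyl member's; the trifluoromethyl member's reaction energy is the lower of the two, by 3.6 kcal/mol.

The methylthio member has a reaction energy of -43.2 kcal/mol in a conductor-like polarizable continuum model of toluene, the trifluoromethyl member one of -46.7 kcal/mol: a difference of 3.5 kcal/mol, and the trifluoromethyl member lies lower.

The difference, the trifluoromethyl member's reaction energy less the methylthio member's, is itself a reaction energy: that of a formal exchange, the trifluoromethyl member's reaction run forwards and the methylthio member's run backwards.

Putting the conductor-like model of toluene in place of the gas phase shifts the methylthio member's reaction energy by +1.0 kcal/mol and the trifluoromethyl member's by +1.1 kcal/mol; the difference between the two changes by 0.1 kcal/mol, from -3.6 kcal/mol to -3.5 kcal/mol.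

Within the class (326 counted pairs from 245 reactions), this change of medium shifts a reaction energy by 1.6 kcal/mol and the difference within a pair by 0.1 kcal/mol, median sizes; in eight pairs out of ten the difference changes by at most 0.3 kcal/mol; a lower member is named in the gas phase in 247 pairs; in the conductor-like model of toluene that member stays lower in 239, gives way in none, and the call is too close in 8; that count includes this pair.

On a further pair from this class, the difference in the gas phase serves as the estimate in the conductor-like model of toluene, to within 0.3 kcal/mol eight times out of ten; the lower member stays the lower in 239 of 247 pairs that can be ranked; single reaction energies are shifted at least twice as much, 1.6 kcal/mol against 0.1 kcal/mol in the median; what is measured is the change of medium, not the error of the continuum model.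

This pair's own difference changes by 0.1 kcal/mol between the two settings, within the rule's 0.3 kcal/mol; the trifluoromethyl member stays the lower member, in the gas phase and in the conductor-like model of toluene.

How often such an estimate holds was counted on some computed cases of the class; for further cases it may hold less often.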